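Notes to self on this cycloaddition, `Cl/[CH:7]=[CH:2]\[CH:1]=[CH2:4].NC(=O)[CH:5]=[CH2:6]>>NC(=O)[C@H:5]1[C@H:7](Cl)[CH:2]=[CH:1][CH2:4][CH2:6]1`. Start from the drawings. The diene `[CH2:4]=[CH:1]/[CH:2]=[CH:7]\Cl` carries a chlorine on C7, one end of the four-carbon chain C7, C2, C1, C4. The other end, C4, is a plain methylene. The dienophile `[CH2:6]=[CH:5]C(N)=O` has the amide group on C5, and C6 is its unsubstituted methylene end. C4-C6 forms and C7-C5 forms, so a six-membered carbocycle closes. C4-C1, C2-C7 and C6-C5 each drop to a single bond, while C1-C2 rises to a double bond. In the product the chlorine-bearing C7 and the amide-bearing C5 are neighbours. The reacting atoms make a ring of six atoms at the transition state, endo, with the diene s-cis.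

What would one expect for the energies without a computer? The forecaster reasoned that a mildly activated diene and a modestly activated dienophile should give the ordinary barrier of such cycloadditions. It reasoned that the chlorine next to the forming C7-C5 bond would add some cost, and that the amide would activate more weakly than an ester or an aldehyde. For the reaction energy, the forecaster argued that trading two pi bonds for two sigma bonds should release a lot of energy. It thought that the amide's lost conjugation with the former alkene would take something back.

Convention before any number: energies are given in electronic energy at ωB97M-V/def2-TZVP//B3LYP-D3(BJ)/def2-SVP in the gas phase, unless something else is named, and a barrier is counted from the separated molecules. For this saddle point the calculation finds a 22.3 kcal/mol barrier in electronic energy above the separated molecules at ωB97M-V/def2-TZVP//B3LYP-D3(BJ)/def2-SVP in the gas phase. On the height of the climb, the blind forecast of 20.0 kcal/mol for the barrier in electronic energy above the separated molecules at ωB97M-V/def2-TZVP//B3LYP-D3(BJ)/def2-SVP in the gas phase lies 2.3 kcal/mol under the calculated value. The whole reaction has a reaction energy in electronic energy between the separate, relaxed molecules of the two sides at ωB97M-V/def2-TZVP//B3LYP-D3(BJ)/def2-SVP in the gas phase that comes to -47.8 kcal/mol. The blind forecast of -36.0 kcal/mol for the reaction energy in electronic energy between the separate, relaxed molecules of the two sides at ωB97M-V/def2-TZVP//B3LYP-D3(BJ)/def2-SVP in the gas phase lies 11.8 kcal/mol over the calculated value.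

Now the starting point of the count. With the other zero, the same saddle point shows a 23.2 kcal/mol barrier in electronic energy above the complex of the two partners at ωB97M-V/def2-TZVP//B3LYP-D3(BJ)/def2-SVP in the gas phase. At the geometry's own level, counted from the complex of the two partners the barrier in electronic energy at B3LYP-D3(BJ)/def2-SVP in the gas phase is 3.2 kcal/mol higher than counted from the separated molecules. The depth of the complex is no sharp number here: in a double-zeta basis close partners borrow each other's basis functions, and that lowers both the complex and the transition state by a few kcal/mol against the separated molecules.

Next the level of theory, same geometries throughout: with the saddle point and the minima on both sides kept as optimised at B3LYP-D3(BJ)/def2-SVP, the barrier in electronic energy above the separated molecules in the gas phase comes to 15.1 kcal/mol at B3LYP-D3(BJ)/def2-SVP, 21.2 kcal/mol at M06-2X/def2-TZVP, 22.2 kcal/mol at ωB97X-D/6-311+G(d,p) and 22.3 kcal/mol at ωB97M-V/def2-TZVP. Against the geometry's own level, going from B3LYP-D3(BJ)/def2-SVP to M06-2X/def2-TZVP//B3LYP-D3(BJ)/def2-SVP, in electronic energy in the gas phase, raises the barrier, counted from the separated molecules, by 6.1 kcal/mol. Likewise, going from B3LYP-D3(BJ)/def2-SVP to ωB97X-D/6-311+G(d,p)//B3LYP-D3(BJ)/def2-SVP, in electronic energy in the gas phase, raises the barrier, counted from the separated molecules, by 7.1 kcal/mol.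

Solvent models come at the end. For acetonitrile, going from the gas phase to a conductor-like polarizable continuum model of acetonitrile at B3LYP-D3(BJ)/def2-SVP, in electronic energy, raises the barrier, counted from the separated molecules, by 1.8 kcal/mol, and going from the gas phase to the SMD (solvation model based on density) continuum model of acetonitrile at B3LYP-D3(BJ)/def2-SVP, in electronic energy, raises the barrier, counted from the separated molecules, by 1.3 kcal/mol. For toluene, going from the gas phase to a conductor-like polarizable continuum model of toluene at B3LYP-D3(BJ)/def2-SVP, in electronic energy, moves the barrier, counted from the separated molecules, by 1.0 kcal/mol, which counts as about the same, and going from the gas phase to the SMD (solvation model based on density) continuum model of toluene at B3LYP-D3(BJ)/def2-SVP, in electronic energy, moves the barrier, counted from the separated molecules, by 0.7 kcal/mol, which counts as about the same.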